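`CC/[CH:8]=[N+:1](/C)[O-:5].[CH2:4]=[CH2:3]`

The ring in which the bonds change has five atoms: C8, N1 and O5 from one molecule, C3 and C4 from the other. The step as drawn is `CC/[CH:8]=[N+:1](/C)[O-:5].[CH2:4]=[CH2:3]>>CC[C@H:8]1[N:1](C)[O:5][CH2:3][CH2:4]1`.

On the left, C8 carries an ethyl group and a double bond to N1. N1 bears a methyl group and a positive formal charge, and O5 carries a negative formal charge. C3 and C4 are the two carbons of ethene, joined by a double bond. On the right, C8-C4 and O5-C3 are new bonds, C8-N1 drops to a single bond, and C4-C3 drops to a single bond. The step drawn here, read from left to right, is a 1,3-dipolar cycloaddition of a nitrone to an alkene.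

How high is the barrier of this step? Which number belongs to which kind of energy, and where does the count start?

One convention comes first. Unless something else is named, barriers are counted from the separated molecules and given in electronic energy, in the gas phase, at ωB97M-V/def2-TZVP//B3LYP-D3(BJ)/def2-SVP. Computed on that convention, the saddle point has a barrier of 13.8 kcal/mol above the separated molecules, in electronic energy at ωB97M-V/def2-TZVP//B3LYP-D3(BJ)/def2-SVP in the gas phase.

What happens as the bare electronic energy gives way to the other kinds? Zero-point energy is the vibrational energy that a molecule retains even in its lowest state. With it, the step has a barrier of 15.7 kcal/mol above the separated molecules, in electronic energy with zero-point energy at ωB97M-V/def2-TZVP//B3LYP-D3(BJ)/def2-SVP in the gas phase. Enthalpy brings a barrier of 14.6 kcal/mol above the separated molecules, in enthalpy at ωB97M-V/def2-TZVP//B3LYP-D3(BJ)/def2-SVP in the gas phase.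

Where does free energy place the same saddle point? Free energy comes out as a barrier of 27.0 kcal/mol above the separated molecules, in free energy (harmonic, 1 atm) at ωB97M-V/def2-TZVP//B3LYP-D3(BJ)/def2-SVP in the gas phase. With the low modes treated apart, the step has a barrier of 27.2 kcal/mol above the separated molecules, in free energy (low modes after Grimme, 1 atm) at ωB97M-V/def2-TZVP//B3LYP-D3(BJ)/def2-SVP in the gas phase.

What does the standard state do? Changing it gives a barrier of 25.1 kcal/mol above the separated molecules, in free energy (harmonic, 1 M) at ωB97M-V/def2-TZVP//B3LYP-D3(BJ)/def2-SVP in the gas phase. The same change for the treated low modes gives a barrier of 25.3 kcal/mol above the separated molecules, in free energy (low modes after Grimme, 1 M) at ωB97M-V/def2-TZVP//B3LYP-D3(BJ)/def2-SVP in the gas phase.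

Where else can the count begin? The two partners need not start apart, and the minimum at the reactant end of the path is a complex of the two. This second zero gives the step a barrier of 17.4 kcal/mol above the complex of the two partners, in electronic energy at ωB97M-V/def2-TZVP//B3LYP-D3(BJ)/def2-SVP in the gas phase. Its counterpart in free energy is a barrier of 20.8 kcal/mol above the complex of the two partners, in free energy (low modes after Grimme, 1 M) at ωB97M-V/def2-TZVP//B3LYP-D3(BJ)/def2-SVP in the gas phase. Counted from the complex of the two partners the barrier in electronic energy at B3LYP-D3(BJ)/def2-SVP in the gas phase is 5.4 kcal/mol higher than counted from the separated molecules. Keep basis-set superposition in mind: with a double-zeta basis, partners that sit close use each other's basis functions, so the complex and the saddle point both come out a few kcal/mol too low relative to the separated molecules.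

Where does the step lead? It closes the ring of C8, N1, O5, C3 and C4 in `CC[C@@H]1CCON1C`. The step has a reaction energy of -24.1 kcal/mol between the minima at the two ends of the path, in electronic energy at B3LYP-D3(BJ)/def2-SVP in the gas phase. The calculation finds a reaction energy of -29.1 kcal/mol between the minima at the two ends of the path, in electronic energy at ωB97M-V/def2-TZVP//B3LYP-D3(BJ)/def2-SVP in the gas phase.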